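Question: for the addition `C[Si](C)(C)[N:7]=[N+:1]=[N-:3].CS[C:5]#[CH:2]>>CS[c:5]1[n:3][n:1][n:7]([Si](C)(C)C)[cH:2]1`, follow the changing bonds along the reaction path and state where the transition state lies and how high the barrier is.

Answer. The structures as drawn come before any number. In the azide `C[Si](C)(C)[N:7]=[N+:1]=[N-:3]`, three nitrogen atoms stand in a chain. N7 carries the trimethylsilyl group, N1 is the middle atom with the formal positive charge, and N3 is the free end with the formal negative charge. In the alkyne `CS[C:5]#[CH:2]`, C5 carries the methylthio group and C2 carries a hydrogen atom. In the product `CS[c:5]1[n:3][n:1][n:7]([Si](C)(C)C)[cH:2]1`, the silylated N7 is joined to C2, and N3 is joined to the sulfur-bearing C5. Two bonds form: N7-C2 is a new bond and N3-C5 is a new bond. With N1 between the two nitrogen ends, these two links close a ring of five atoms, and the reacting atoms form a ring of the same size at the transition state. The triple bond C2-C5 of the alkyne is drawn as a ring bond in the product.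

Three questions are open. Does the path pass through an intermediate? Where on it does the transition state lie? How high is the barrier?

Two conventions are needed. On the bonds, by bond order is meant the Wiberg bond order in the IAO basis, by charge the IAO charge. On the energies, unless something else is named, an energy here is an electronic energy at B3LYP-D3(BJ)/def2-SVP in the gas phase, and a barrier is counted from the complex of the two partners.

As to the shape, the path runs in one stage.

The thing to look at on the reactant side of the summit is the pair of contacts from the azide ends to the alkyne carbons. In the calculation, 24% into the stretch of the path in which the bonds change, the electronic energy at B3LYP-D3(BJ)/def2-SVP in the gas phase stands at 20.3 kcal/mol above the complex of the two partners; N7-C2 is 2.18 Å long (bond order 0.23), N3-C5 is 2.35 Å long (0.18).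

Next comes the place of the summit itself: the transition state comes at 33% of the stretch of the path in which the bonds change, and judged by how far the bond changes have come, the transition state is early. The computed summit corresponds to a barrier of 21.3 kcal/mol in electronic energy above the complex of the two partners at B3LYP-D3(BJ)/def2-SVP in the gas phase. A single-point energy on the same geometry yields a barrier of 24.2 kcal/mol in electronic energy above the complex of the two partners at ωB97M-V/def2-TZVP//B3LYP-D3(BJ)/def2-SVP in the gas phase.

How far along are the two new bonds when each has made its change by the midpoint measure? For the bond at the silylated nitrogen, N7-C2 is half changed at 52% of the stretch of the path in which the bonds change; for the bond at the sulfur-bearing carbon, N3-C5 is half changed at 58% of that stretch.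

What remains is the product end, where the two contacts have become ring bonds of the triazole. There, 100% into the stretch of the path in which the bonds change, the electronic energy at B3LYP-D3(BJ)/def2-SVP in the gas phase stands at 44.3 kcal/mol below the complex of the two partners; N7-C2 is 1.43 Å long (bond order 1.20), N3-C5 is 1.43 Å long (1.23).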